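Student: When carbamic acid meets ethyldiazene, how does the ethyl group get from nitrogen onto the carbonyl oxygen, and where along the way does the energy peak?

Tutor: Start with the drawn structures. One partner is `N[C:1](O)=[O:2]`. Its carbon C1 carries an amino group, a hydroxyl group and the doubly bonded oxygen O2. The other partner is `[H]/N=[N:3]/[CH2:6]C`. Here N3 is one end of a nitrogen-nitrogen double bond, and it holds the methylene carbon C6 of an ethyl group; the far nitrogen bears a hydrogen. The product is `[H]/N=[N:3]\[C:1](N)(O)[O:2][CH2:6]C`. Comparing the two sides shows what has to happen. N3-C1 forms, C6-O2 forms, and C6-N3 breaks. C1 ends with four single bonds, so C1-O2 drops to a single bond. The four reacting atoms N3, C1, O2 and C6 form a ring of four atoms at the transition state.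

Before any number, here is how a forecaster who saw only the structures went about it. The forecaster reasoned that O2 could not reach C6 from the back side inside so small a ring. It reasoned that C6 would therefore have to come away from N3 and take on cationic character before O2 could bind it. The forecaster argued that a primary carbon should carry such a charge poorly, and that neither group on C1 could help C6 directly. From this the forecaster expected a very costly barrier. The forecaster thought that the product gives up its carbonyl group, so the transition state should come late. It also expected the N3-C1 addition and the loosening of C6-N3 to develop first and C6-O2 to close afterward, so that the path would run in two stages over a single saddle.

Now walk the computed path. Two conventions come first: the level is B3LYP-D3(BJ)/def2-SVP in the gas phase and the energies are given in electronic energy, unless something else is named; a barrier is counted from the complex of the two partners. Also, by bond order is meant the Wiberg bond order in the IAO basis.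

Look at the start of the stretch and ask where N3 stands relative to C1, and whether the ethyl carbon still belongs to N3. In the calculation, 1% into the stretch of the path in which the bonds change, the electronic energy at B3LYP-D3(BJ)/def2-SVP in the gas phase stands at 23.4 kcal/mol above the complex of the two partners; N3-C1 is 2.12 Å long (bond order 0.15), C6-O2 is 2.76 Å long (0.01), C6-N3 is 1.46 Å long (0.98).

Next, go to the other end of the stretch and put the same three bonds side by side again. There, 97% into that stretch the energy stands at 57.1 kcal/mol; N3-C1 is 1.50 Å long (bond order 0.88), C6-O2 is 1.69 Å long (0.80), C6-N3 is 2.42 Å long (0.04).

Which bond moves when? As for the addition and the ethyl transfer, along the path N3-C1 changes before C6-O2. Likewise, along the path N3-C1 changes before C6-N3. For the two bonds at C6 themselves, the blind forecast that C6-N3 would change before C6-O2 along the path stays open: the calculation does not settle it. On the number of stages: the forecast that the path would run in two stages does not hold: along the path the bonds change in one stage.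

Where does the top of the path lie? The calculation finds that the transition state lies at 68% of the stretch of the path in which the bonds change. The blind forecast that the transition state would be late holds: judged by how far the bond changes have come, the transition state is late.

How high is that top? The path itself has a barrier in electronic energy above the complex of the two partners at B3LYP-D3(BJ)/def2-SVP in the gas phase that comes to 86.5 kcal/mol. A single-point energy on the same geometries yields a barrier in electronic energy above the complex of the two partners at ωB97M-V/def2-TZVP//B3LYP-D3(BJ)/def2-SVP in the gas phase that comes to 88.2 kcal/mol. Regarding the height, the blind forecast of 55.0 kcal/mol for the barrier in electronic energy above the complex of the two partners at B3LYP-D3(BJ)/def2-SVP in the gas phase came out 31.5 kcal/mol too low.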